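Let us put the step on the board: `CN[C:6](=[O:1])[N:3](OC)[CH3:7]>>CN/[C:6]([O:1][CH3:7])=[N:3]\OC`. C7-O1 has to form and C7-N3 has to break. The methyl carbon C7 leaves N3 and ends up on O1. Two further bonds change in the drawing: N3-C6 rises to a double bond and C6-O1 drops to a single bond. The methylamino group on C6 and the methoxy group on N3 stay where they are, and both sides hold the same atoms. We are looking at one step, with one saddle point between two minima. At that saddle point the reacting atoms, C7, O1, C6 and N3, form a ring of four atoms.

We have the saddle point and the minima on both sides from an optimisation at B3LYP-D3(BJ)/def2-SVP in the gas phase. The other two levels on our list, B3LYP/def2-SVP and M06-2X/def2-TZVP, are single points on those structures, with nothing reoptimised. Three questions go up on the board. How high does the saddle point stand above the reactant end? How far does that number differ when we keep the structures and change the level? And does the energy between the two ends differ from level to level as well?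

We fix how we count ahead of any number. Barriers are counted from the minimum at the reactant end of the path; unless something else is named they are given in electronic energy, in the gas phase, at B3LYP-D3(BJ)/def2-SVP.

We take the shifts ahead of the barriers themselves, with the geometry's own level as our starting point. Take the level that carries the same basis set. In electronic energy in the gas phase, the change from B3LYP-D3(BJ)/def2-SVP to B3LYP/def2-SVP//B3LYP-D3(BJ)/def2-SVP moves the barrier, counted from the minimum at the reactant end of the path, by 0.3 kcal/mol, which counts as about the same. Now the level with another functional and another basis set at once. In electronic energy in the gas phase, the change from B3LYP-D3(BJ)/def2-SVP to M06-2X/def2-TZVP//B3LYP-D3(BJ)/def2-SVP raises the barrier, counted from the minimum at the reactant end of the path, by 5.1 kcal/mol.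

With the shifts on the board, we write down the barriers in the same order of levels. The calculation assigns the step a barrier of 75.2 kcal/mol in electronic energy above the minimum at the reactant end of the path at B3LYP-D3(BJ)/def2-SVP in the gas phase. The first single point gives a barrier of 74.9 kcal/mol in electronic energy above the minimum at the reactant end of the path at B3LYP/def2-SVP//B3LYP-D3(BJ)/def2-SVP in the gas phase. The second single point gives a barrier of 80.4 kcal/mol in electronic energy above the minimum at the reactant end of the path at M06-2X/def2-TZVP//B3LYP-D3(BJ)/def2-SVP in the gas phase.

Now the two ends of the path, with the saddle point left aside. For the step as a whole we arrive at a 20.9 kcal/mol reaction energy in electronic energy between the minima at the two ends of the path at B3LYP-D3(BJ)/def2-SVP in the gas phase. The first single point yields a 19.8 kcal/mol reaction energy in electronic energy between the minima at the two ends of the path at B3LYP/def2-SVP//B3LYP-D3(BJ)/def2-SVP in the gas phase. The second single point yields an 18.2 kcal/mol reaction energy in electronic energy between the minima at the two ends of the path at M06-2X/def2-TZVP//B3LYP-D3(BJ)/def2-SVP in the gas phase.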